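`C[C:3](=[O:5])[C@@H:2](C1CC1)[Si:9](C)(C)C`

Si9-O5 is the bond to make and Si9-C2 the bond to break, and the whole step as drawn is `C[C:3](=[O:5])[C@@H:2](C1CC1)[Si:9](C)(C)C>>C/[C:3]([O:5][Si:9](C)(C)C)=[CH:2]/C1CC1`.

The step drawn here, read from left to right, is a 1,3-shift of a silyl group from carbon to oxygen.

The reactant, `C[C:3](=[O:5])[C@@H:2](C1CC1)[Si:9](C)(C)C`, is a methyl ketone. Its carbonyl carbon, C3, carries a methyl group, a double bond to O5 and a single bond to C2. C2 is a stereocentre with four different partners: C3, one hydrogen, a cyclopropyl group and Si9. Si9 is the silicon of a trimethylsilyl group, and its four bonds go to three methyl groups and to C2. O5 is bonded to C3 alone. In the drawn reactant, Si9 and O5 are the two ends of a chain of four atoms: Si9, C2, C3, O5.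

Si9-C2 breaks and Si9-O5 forms. In the same step, C2-C3 rises to a double bond and C3-O5 drops to a single bond. The methyl group on C3, the hydrogen and the cyclopropyl group on C2, and the three methyl groups on Si9 keep their bonds as drawn, and the three-membered ring stays intact.

The product, `C/[C:3](=[CH:2]/C1CC1)[O:5][Si:9](C)(C)C`, is a silyl enol ether. O5 now links C3 to the trimethylsilyl group, and C3 also bears the methyl group. C2 bears the hydrogen and the cyclopropyl group, and it is no longer a stereocentre. As drawn, the methyl group and the cyclopropyl group stand on opposite sides of the new double bond.

In this class one molecule passes through the saddle point; level, geometries and harmonic frequencies: B3LYP-D3(BJ)/def2-SVP, gas phase; both barriers count from the reactant at its lowest located minimum. Zero-point energy is what a molecule's vibrations keep at absolute zero; a barrier takes in its change from starting point to saddle point. 37.7 kcal/mol in electronic energy, 36.6 kcal/mol with zero-point energy: a correction of -1.1 kcal/mol. 135 reactions of the class are counted: their median correction is -1.0 kcal/mol, and four of five run from -1.2 kcal/mol to -0.8 kcal/mol. Taking 1.0 kcal/mol off the electronic barrier of each of these reactions gave the one with zero-point energy to within 0.2 kcal/mol in at least four cases in five: the margin to keep. For this reaction the median correction gives 36.7 kcal/mol, the computed barrier 36.6 kcal/mol: a gap of 0.1 kcal/mol, inside the margin.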